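Look first at what sits on the reacting atoms in `C=C[C:7]([CH:9]=[CH2:8])=[O:3].CC(C)O[CH:5]=[CH2:6]>>C=C[C:7]1=[CH:9][CH2:8][CH2:6][C@H:5](OC(C)C)[O:3]1`. In the ketone `C=C[C:7](=[O:3])[CH:9]=[CH2:8]`, C7 carries the carbonyl oxygen O3 and two vinyl groups, and one of those vinyl groups supplies C9 and the methylene end C8. In the ether `[CH2:6]=[CH:5]OC(C)C`, C5 carries the isopropoxy oxygen and its neighbour C6 is a bare methylene end. Two bonds form, C8-C6 and O3-C5, and they close a six-membered ring made of O3, C7, C9, C8, C6 and C5. C7-O3, C8-C9 and C6-C5 each drop to a single bond, and C9-C7 rises to a double bond. In the product, C5 keeps its isopropoxy group and stands between O3 and C6, while C7 keeps the other vinyl group.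

As drawn, from left to right, this step is a hetero-Diels-Alder reaction of a heterodiene with an alkene.

The forecaster reasoned that the isopropoxy oxygen would support positive charge at C5, while O3 would take up negative charge. It thought that C8-C6 should run ahead of O3-C5 in a single transition state. The forecaster judged that the step should release energy since two pi bonds would be traded for two sigma bonds. It expected the conjugation of the remaining vinyl group in the product to add a little to that. It guessed one figure for the barrier and one for the reaction energy from these structures alone.

How high is the pass between the two sides? The setting, unless another is named: electronic energy, ωB97M-V/def2-TZVP//B3LYP-D3(BJ)/def2-SVP, the gas phase, with a barrier measured from the separated molecules. The exo transition state, a ring of six reacting atoms, stands at a 14.7 kcal/mol barrier in electronic energy above the separated molecules at ωB97M-V/def2-TZVP//B3LYP-D3(BJ)/def2-SVP in the gas phase. The blind forecast of 20.0 kcal/mol for the barrier in electronic energy above the separated molecules at ωB97M-V/def2-TZVP//B3LYP-D3(BJ)/def2-SVP in the gas phase lies 5.3 kcal/mol over the calculated value.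

How far does that figure move with the method? One set of structures, the saddle point and the minima on both sides as optimised at B3LYP-D3(BJ)/def2-SVP, gives a barrier in electronic energy above the separated molecules in the gas phase of 7.0 kcal/mol at B3LYP-D3(BJ)/def2-SVP, 8.2 kcal/mol at PBE0-D3(BJ)/def2-TZVP, 14.0 kcal/mol at ωB97X-D/6-311+G(d,p), 15.0 kcal/mol at ωB97X-D/def2-TZVP and 14.7 kcal/mol at ωB97M-V/def2-TZVP. Going through them one at a time, in electronic energy in the gas phase, the change from B3LYP-D3(BJ)/def2-SVP to PBE0-D3(BJ)/def2-TZVP//B3LYP-D3(BJ)/def2-SVP raises the barrier, counted from the separated molecules, by 1.2 kcal/mol. Next, in electronic energy in the gas phase, the change from B3LYP-D3(BJ)/def2-SVP to ωB97X-D/6-311+G(d,p)//B3LYP-D3(BJ)/def2-SVP raises the barrier, counted from the separated molecules, by 7.0 kcal/mol. Likewise, in electronic energy in the gas phase, the change from B3LYP-D3(BJ)/def2-SVP to ωB97X-D/def2-TZVP//B3LYP-D3(BJ)/def2-SVP raises the barrier, counted from the separated molecules, by 8.0 kcal/mol.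

Solvent comes last. At B3LYP-D3(BJ)/def2-SVP, in electronic energy, a conductor-like polarizable continuum model of acetonitrile in place of the gas phase raises the barrier, counted from the separated molecules, by 1.6 kcal/mol. Alongside it, at B3LYP-D3(BJ)/def2-SVP, in electronic energy, the SMD (solvation model based on density) continuum model of acetonitrile in place of the gas phase moves the barrier, counted from the separated molecules, by 0.8 kcal/mol: the two values count as about the same. Turning to the other solvent, at B3LYP-D3(BJ)/def2-SVP, in electronic energy, a conductor-like polarizable continuum model of toluene in place of the gas phase moves the barrier, counted from the separated molecules, by 0.9 kcal/mol: the two values count as about the same. With its second model, at B3LYP-D3(BJ)/def2-SVP, in electronic energy, the SMD (solvation model based on density) continuum model of toluene in place of the gas phase moves the barrier, counted from the separated molecules, by 0.6 kcal/mol: the two values count as about the same.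

That leaves where the step leads. The path ends with a -32.8 kcal/mol reaction energy in electronic energy between the minima at the two ends of the path at ωB97M-V/def2-TZVP//B3LYP-D3(BJ)/def2-SVP in the gas phase. The geometry's own level has a -31.6 kcal/mol reaction energy in electronic energy between the minima at the two ends of the path at B3LYP-D3(BJ)/def2-SVP in the gas phase. The calculation also gives a -37.4 kcal/mol reaction energy in electronic energy between the separate, relaxed molecules of the two sides at ωB97M-V/def2-TZVP//B3LYP-D3(BJ)/def2-SVP in the gas phase. The blind forecast of -22.0 kcal/mol for the reaction energy in electronic energy between the separate, relaxed molecules of the two sides at ωB97M-V/def2-TZVP//B3LYP-D3(BJ)/def2-SVP in the gas phase lies 15.4 kcal/mol over the calculated value.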